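What could the forecaster see? It saw the structures, the bonds that change, the level, the medium and what was asked. It saw no energy, no length and no bond order of the calculation. The honest place to start is the drawing itself.

The step as drawn is `C[C:4](=[O:9])/[CH:1]=[C:6](/C(F)F)[CH3:3]>>C/[C:4]([OH:9])=[CH:1]/[C:6](C(F)F)=[CH2:3]`.

The step drawn here, read from left to right, is a [1,5] sigmatropic shift of hydrogen from a methyl group, cis to the carbonyl group, to the oxygen of an enone or enal, giving a dienol.

Read the drawing atom by atom. C4 carries O9 and a methyl group and is joined to C1. C1 is double-bonded to C6. C6 bears the difluoromethyl group and the methyl carbon C3, and H3 is one of the hydrogens on C3. In the dienol, the former H3 sits on O9. H3-O9 forms and H3-C3 breaks. On the drawing, C3-C6 rises to a double bond and C1-C4 rises to a double bond, while C6-C1 drops to a single bond and C4-O9 drops to a single bond. The drawing stops there, and it leaves three things open. How much does the step cost? How long are the two bonds to H3 at the transition state? Does that transition state stand nearer the reactant or the product?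

The forecaster reasoned that the dienol should lie well above the enone. It argued that a carbonyl bond would be worth more than an enol carbon-carbon double bond even with conjugation counted. The forecaster expected the difluoromethyl group on C6 to weaken the methyl carbon-hydrogen bonds and to disfavour the new methylene end, and it reasoned that the two effects would roughly cancel. The forecaster judged that the cost of reaching the product and an entropic penalty for the cyclic transition state would both add to the barrier. The forecaster concluded that an uphill step should push the transition state toward the product side. That would make it a late transition state, with the hydrogen closer to oxygen than to carbon. It expected H3-C3 to be substantially stretched and H3-O9 to be still longer than in the final enol.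

Now the calculation, and first the ground rules for its energies: the level is ωB97M-V/def2-TZVP//B3LYP-D3(BJ)/def2-SVP in the gas phase, the energies are given in free energy (low modes after Grimme, 1 M) and a barrier is counted from the reactant at its lowest located minimum, unless something else is named.

How does the product compare with the reactant? The step carries a reaction energy of 11.2 kcal/mol at ωB97M-V/def2-TZVP//B3LYP-D3(BJ)/def2-SVP in the gas phase, in free energy (low modes after Grimme, 1 M), between the reactant and the product, each at its lowest located minimum.

How high is the pass between them? The computed path has a barrier of 29.8 kcal/mol at ωB97M-V/def2-TZVP//B3LYP-D3(BJ)/def2-SVP in the gas phase, in free energy (low modes after Grimme, 1 M), above the reactant at its lowest located minimum. The blind forecast of 42.0 kcal/mol for the barrier in free energy (low modes after Grimme, 1 M) above the reactant at its lowest located minimum at ωB97M-V/def2-TZVP//B3LYP-D3(BJ)/def2-SVP in the gas phase came out 12.2 kcal/mol too high.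

An energy leaves the geometry open, and the next thing to ask is where the hydrogen stands. For the bond that breaks, the calculation has H3-C3 measuring 1.09 Å at the reactant end of the path and H3-C3 measuring 1.40 Å at the transition state. The forecast of 1.42 Å for H3-C3 came out 0.02 Å too long, which counts as a hit.

For the bond that forms, the optimised structures have H3-O9 measuring 0.97 Å at the product end of the path and H3-O9 measuring 1.24 Å at the transition state. The forecast of 1.22 Å for H3-O9 came out 0.02 Å too short, which counts as a hit.

How far has each bond come? A distance alone leaves that open, and a yardstick has to be named. Bond orders are Wiberg bond orders in the IAO basis and charges are IAO charges, at B3LYP-D3(BJ)/def2-SVP.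

The two bonds to the moving hydrogen are H3-C3 with a bond order of 0.43 at the transition state and H3-O9 with a bond order of 0.43. Along the carbon chain, the structure has C3-C6 with a bond order of 1.36 and C1-C4 with a bond order of 1.33. The remaining pair is C6-C1 with a bond order of 1.42 and C4-O9 with a bond order of 1.42.

What of the charges? The calculation places 0.17 e on H3 at the reactant end of the path and 0.27 e on H3 at the transition state. The carbon end of the transfer has -0.41 e on C3 at the reactant end of the path and -0.46 e on C3 at the transition state. The oxygen end completes the set with -0.41 e on O9 at the reactant end of the path and -0.42 e on O9 at the transition state.

Where does the saddle point stand between the two ends? H3-C3 stands at 56% of its change in bond order, and H3-O9 stands at 51% of its change in bond order. The two forming and breaking bonds have made 53% of their change in bond order on average. The structure has a synchronicity of 0.96 at the transition state.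

Does one of the two bonds to hydrogen run ahead? At the transition state, H3-C3 and H3-O9 are about equally far along.

How does the path run from end to end? Along the path the bonds change in one stage.

The blind forecast that the transition state would be late does not hold: this is a central transition state.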